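The forecaster could see the structures of one reaction and the bonds that change in it; it could see no energy, no length and no bond order from any calculation. The reaction is drawn as `[O-:5][c:6]1c(c2c([nH]1)cc(Br)cc2)C1C(=O)c2ccc(cc2N=1)Br.[CH2:7](C=C)[Br:4]>>c1cc2C(=O)C(=Nc2cc1Br)c1[c:6]([O:5][CH2:7]C=C)[nH]c2cc(ccc12)Br.[Br-:4]`. The step is an SN2 attack on an alkyl halide by an aryloxide. The substrate carries its negative charge on O5, and O5 is bonded to C6. C6 is a member of a five-membered ring and stands next to the ring nitrogen. The allyl bromide bears Br4 on its methylene carbon C7, and C7 is joined to the vinyl group. Between the two sides of the drawing, O5-C7 forms and C7-Br4 breaks, and bromide appears as a separate anion among the products.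

The forecaster reasoned that O5 would be a weak nucleophile for an anion because its charge should spread through the five-membered ring into the neighbouring imine and ketone groups. The forecaster assumed that the two bromine substituents would pull further density away. It judged that this oxygen would be much less aggressive than a simple alkoxide and would behave closer to a strongly stabilised phenoxide or carboxylate. The forecaster expected the anion and the polar alkyl halide to fall first into an attractive well. It reasoned that the climb from that well to the saddle point should exceed the depth of the well for so delocalised an anion. The allyl group should help a little, since the vinyl group might stabilise the electron-rich carbon at the saddle point. The forecaster reasoned that bromide would be a very stable anion and inferred a fairly central transition state. It expected C7-Br4 to be stretched there and O5-C7 to stay well beyond its final length.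

A neural network potential named OrbMol v2 provided both energies and geometries. For the energies, the measure is gas-phase electronic energy, from the separate molecules, except where stated. The calculation arrives at a barrier of 12.9 kcal/mol. The blind forecast of 4.0 kcal/mol for the barrier came out 8.9 kcal/mol too low. The barrier is that of one initial conformer.

Bond orders (Wiberg) and charges are from GFN2-xTB. The bonding at the transition state appears as O5-C7 with a bond order of 0.35 at the transition state, beside C7-Br4 with a bond order of 0.42. Next to them stands C6-O5 with a bond order of 1.44. The substrate has given up charge at the transition state, and the allyl bromide has taken up charge at the saddle point.

Distances come next. The optimised structures have O5-C7 at 1.44 Å in the path's last minimum, beside O5-C7 of length 1.94 Å at the saddle point. The forecast of 2.00 Å for O5-C7 turned out 0.06 Å too long. The bond to bromine appears as C7-Br4 at 1.98 Å at the reactant end, beside C7-Br4 of length 2.58 Å in the transition structure. The forecast of 2.36 Å for C7-Br4 came out 0.22 Å too short. The potential aims to copy ωB97M-V in def2-TZVPD.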